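`C[c:1]1[n:4][n:11][cH:5][n:8][n:9]1.C[C:2](C)=[CH2:3]>>C[C@:1]12[N:4]=[N:11][C@H:5]([N:8]=[N:9]1)[CH2:3][C:2]2(C)C`

`C[c:1]1[n:4][n:11][cH:5][n:8][n:9]1.CC(=O)N[C:2](C)=[CH2:3]>>CC(=O)N[C@@:2]1(C)[C@:1]2(C)[N:4]=[N:11][C@@H:5]([N:8]=[N:9]2)[CH2:3]1`

The two reactions drawn here belong to one class: read from left to right, each is a Diels-Alder reaction of an azine with an alkene or allene.

One group separates the two reactions: where the methyl member carries a second methyl group on C2 of the alkene, the acetamido member carries an acetamido group, attached through its nitrogen. The azine is the same in both: a tetrazine, a six-membered ring of four nitrogens and two carbons, in which C1 bears a methyl group and C5 a hydrogen, with N4 and N11 on one side of the ring between them and N9 and N8 on the other. The alkene of the methyl member is isobutene, with a methylene end at C3; the alkene of the acetamido member has the same methylene end, and its C2 holds one methyl group beside the acetamido group. In both reactions two bonds form, C1-C2 and C5-C3. No bond breaks as drawn. C2-C3 drops to a single bond; N4-N11 and N9-N8 rise to double bonds; C1-N4, C1-N9, N11-C5 and N8-C5 drop to single bonds. The changed group stands directly on an atom that gains a bond: C2. Each product is a bicycle with C1 and C5 as bridgeheads, linked by three two-atom bridges: N4-N11, N9-N8 and C2-C3.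

All barriers here are electronic energies from one level, B3LYP-D3(BJ)/def2-SVP; the two barriers have one kind of zero: the separated molecules; no lower barrier is named where the two lie within 1.0 kcal/mol; one set of geometries, from the gas phase, serves both media.

The methyl member's barrier stands at 10.6 kcal/mol and the acetamido member's at 8.0 kcal/mol in the gas phase: the acetamido member has the lower one, by 2.6 kcal/mol.

In a conductor-like polarizable continuum model of toluene, the methyl member has a barrier of 10.1 kcal/mol and the acetamido member one of 7.8 kcal/mol: the two lie 2.3 kcal/mol apart, and the acetamido member has the lower barrier.

The change from the gas phase to the conductor-like model of toluene moves the methyl member's barrier by -0.5 kcal/mol and the acetamido member's by -0.2 kcal/mol; the gap between the two, counted as the acetamido member's barrier less the methyl member's, changes from -2.6 kcal/mol to -2.3 kcal/mol, by 0.3 kcal/mol.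

Taking the counted pairs of the class together, 406 pairs of 314 reactions, 0.5 kcal/mol is the median size of a barrier's move and 0.3 kcal/mol that of a gap's; eight of ten gaps move by 0.7 kcal/mol or less; counted over the 254 pairs whose gap is called in the gas phase: the same order in the conductor-like model of toluene in 222, the other order in none, too close to call in 32; the count holds this pair too.

If a further pair of this class is in question, what the gap is in the gas phase serves as the estimate in the conductor-like model of toluene, and 0.7 kcal/mol is what eight of ten keep within; a single barrier moves further, though by less than twice as much: 0.5 kcal/mol in the median against 0.3 kcal/mol; these numbers are on the change of medium alone, not on how true the continuum model is.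

Here the gap moves by 0.3 kcal/mol and so lies within the 0.7 kcal/mol that eight of ten keep; the pair's order holds: the acetamido member has the lower barrier in the gas phase and in the conductor-like model of toluene.

How often such an estimate holds was counted on some computed cases of the class; for further cases it may hold less often.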